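`CC[C@:2]12C(OC)=[CH:1][C@H:6]([N:7]=[N:3]1)[N:9]=[N:4]2`

Notes on this one saddle point, for later. C2 carries the ethyl group and C6 carries only a hydrogen, so the two bridgehead carbons of the bicycle differ in their substituents. Next to C2 in the two-carbon bridge stands the carbon with the methoxy group; next to C6 stands C1, with its hydrogen. Those two bridge carbons are joined by a double bond. Each of the other two bridges is a pair of doubly bonded nitrogens: N3 and N7 in one, N4 and N9 in the other. The whole step as drawn: `CC[C@:2]12C(OC)=[CH:1][C@H:6]([N:7]=[N:3]1)[N:9]=[N:4]2>>CC[c:2]1c(OC)[cH:1][cH:6][n:7][n:3]1.[N:9]#[N:4]`

Reading across, C2-N4 breaks and N9-C6 breaks. N4 and N9 leave as dinitrogen, `[N:9]#[N:4]`, and N4-N9 rises to a triple bond. What stays behind is `CC[c:2]1[n:3][n:7][cH:6][cH:1]c1OC`, a six-membered ring holding N3 and N7 side by side, with the ethyl and methoxy groups on neighbouring ring carbons. Inside that ring, C2-N3, C6-N7 and C6-C1 each gain double-bond character. The step drawn here, read from left to right, is a retro-Diels-Alder loss of dinitrogen from the bicyclic adduct of an azine and an alkyne.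

The saddle point and the minima on both sides were optimised at B3LYP-D3(BJ)/def2-SVP. Every other level here is a single point on those structures: M06-2X/6-311+G(d,p), ωB97M-V/def2-TZVP and ωB97X-D/def2-TZVP. What does going to another level do to the barrier? How high does the saddle point stand at each level? And what energy separates the two sides of the step at each one?

The level is B3LYP-D3(BJ)/def2-SVP in the gas phase, the energies are given in electronic energy and a barrier is counted from the reactant at its lowest located minimum, unless something else is named. Now the shifts, one level at a time. With B3LYP-D3(BJ)/def2-SVP as the reference, M06-2X/6-311+G(d,p)//B3LYP-D3(BJ)/def2-SVP moves the barrier, counted from the reactant at its lowest located minimum, by no more than 0.6 kcal/mol, in electronic energy in the gas phase: the two values count as about the same. Taking the next level, with B3LYP-D3(BJ)/def2-SVP as the reference, ωB97M-V/def2-TZVP//B3LYP-D3(BJ)/def2-SVP moves the barrier, counted from the reactant at its lowest located minimum, by no more than 1.0 kcal/mol, in electronic energy in the gas phase: the two values count as about the same.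

Then the heights, in the same order. For the saddle point of this step, level after level on the same structures (the saddle point and the minima on both sides, from B3LYP-D3(BJ)/def2-SVP), the barrier in electronic energy above the reactant at its lowest located minimum in the gas phase reads 1.0 kcal/mol at B3LYP-D3(BJ)/def2-SVP, 1.6 kcal/mol at M06-2X/6-311+G(d,p), 2.0 kcal/mol at ωB97M-V/def2-TZVP and 2.1 kcal/mol at ωB97X-D/def2-TZVP.

The last question concerns the two ends of the step, the bicycle on one side and the ring product with dinitrogen on the other. For this change, the calculation gives a -61.7 kcal/mol reaction energy at B3LYP-D3(BJ)/def2-SVP in the gas phase, in electronic energy, between the separate, relaxed molecules of the two sides. The first single point brings a -63.6 kcal/mol reaction energy at M06-2X/6-311+G(d,p)//B3LYP-D3(BJ)/def2-SVP in the gas phase, in electronic energy, between the separate, relaxed molecules of the two sides. The second brings a -63.1 kcal/mol reaction energy at ωB97M-V/def2-TZVP//B3LYP-D3(BJ)/def2-SVP in the gas phase, in electronic energy, between the separate, relaxed molecules of the two sides. The third brings a -65.0 kcal/mol reaction energy at ωB97X-D/def2-TZVP//B3LYP-D3(BJ)/def2-SVP in the gas phase, in electronic energy, between the separate, relaxed molecules of the two sides.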